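At the reactant end of the path, before any bond has started to change, both molecules still carry the bonds they are drawn with. Write the step out with its labels on the reacting atoms: `C[CH:3]=[N+:2]=[N-:8].[CH2:7]=[S:4]>>C[C@@H:3]1[N:2]=[N:8][CH2:7][S:4]1`. The step drawn here, read from left to right, is a 1,3-dipolar cycloaddition of a diazo compound to a thiocarbonyl group.

Notes to self, going through the structures slowly. The diazo compound is `C[CH:3]=[N+:2]=[N-:8]`. Its reacting chain runs C3, N2, N8: C3 is double-bonded to N2, N2 is double-bonded to N8, and the formal charges are plus on N2 and minus on N8. The other molecule is `[CH2:7]=[S:4]`, the thiocarbonyl compound, which is just C7 double-bonded to S4.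

Now the groups at the reacting atoms. C3 bears one methyl group and one hydrogen. C7 bears two hydrogens. N2, N8 and S4 bear no hydrogen and no group. That is the full list of substituents for this step.

Now read the labels from the left side of the arrow to the right. Two bonds form: C3-S4 forms between the diazo carbon and sulfur, and N8-C7 forms between the terminal nitrogen and the thiocarbonyl carbon. C3-N2 drops to a single bond. S4-C7 drops to a single bond. N2-N8 is drawn double on both sides of the arrow. No hydrogen moves.

Atom by atom, to check this. C3 starts with a double bond to N2 and ends with single bonds to N2 and S4, keeping its methyl group and its hydrogen. N2 starts with two double bonds, to C3 and N8, and ends with a single bond to C3 and a double bond to N8. N8 starts with N2 as its one neighbour and ends bonded to N2 and C7. C7 starts with a double bond to S4 and ends with single bonds to S4 and N8, keeping its two hydrogens. S4 ends bonded to C3 and C7.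

The product is `C[C@@H:3]1[N:2]=[N:8][CH2:7][S:4]1`, a five-membered ring running C3, N2, N8, C7, S4 and back to C3, with no formal charges remaining. C3 is a stereocentre as drawn, with methyl, hydrogen, N2 and S4 as its four neighbours. C7 is a methylene group between N8 and S4.

At the saddle point the reacting atoms C3, N2, N8, C7 and S4 form a ring of five atoms, with C3-S4 and N8-C7 as its two forming links.

How far a bond has come means the share that it has made of its change in Wiberg bond order between the path's two ends; energies are electronic, at B3LYP-D3(BJ)/def2-SVP, in the gas phase, counted from the complex of the two partners. The barrier comes to 1.9 kcal/mol, the reaction energy to -30.6 kcal/mol. At the saddle point C3-S4 measures 2.52 Å (bond order 0.29) and N8-C7 measures 2.30 Å (bond order 0.29). On the mean the two forming bonds have come 23% of their way at the saddle point; the 49 steps of its class computed alike show a median of 31%, eight of ten between 27% and 37%: this step lies under the lower end of that span. These steps split at their median reaction energy, -23.1 kcal/mol: the more downhill half has its saddle points at a median of 28%, the other half at 36%: in this class the bonds have come less far at the saddle points of the more downhill steps; this step is of the more downhill half. Three classes computed alike, in the order of their median reaction energies, each with that median and with the median of how far the bonds have come at its saddle points: a 1,3-dipolar cycloaddition of a nitrile ylide to an alkene, 168 steps: -61.8 kcal/mol, 23%; this step's class, 49 steps: -23.1 kcal/mol, 31%; an uncatalysed transfer of two hydrogens from an alcohol to a carbonyl group, 93 steps: +5.8 kcal/mol, 51%. Eight of ten or more of the steps of this step's class keep within 6 points of its median; allow for as much on a next step of the class; less far the more downhill that next step is. For steps of this kind the more reliable ωB97M-V/def2-TZVP puts the reaction energy about 8 kcal/mol lower than B3LYP-D3(BJ)/def2-SVP does, which would make it about -39 kcal/mol for this step. At ωB97M-V/def2-TZVP the median reaction energy for this step's class would be about -31 kcal/mol in place of -23.1 kcal/mol. At ωB97M-V/def2-TZVP the median reaction energy for the 1,3-dipolar cycloaddition of a nitrile ylide to an alkene would be about -70 kcal/mol in place of -61.8 kcal/mol.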